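`CCc1cccc(-[n:9]2[n:7][n:8][c:5](C)[n:1]2)c1`

A benzene ring bearing an ethyl group sits on N9, and a methyl group sits on C5. N1 stands between C5 and N9 in the five-membered ring, and N7 and N8 are the other two ring atoms. As drawn, the step runs `CCc1cccc(-[n:9]2[n:7][n:8][c:5](C)[n:1]2)c1>>CCc1cccc([N-:9][N+:1]#[C:5]C)c1.[N:7]#[N:8]`.

The step drawn here, read from left to right, is a loss of dinitrogen from a 2-substituted tetrazole to a nitrile imine.

C5-N8 and N9-N7 are the two bonds that break, and N7 and N8 leave as dinitrogen. N1 stays bound to both N9 and C5.

What might one expect from these structures alone? The forecaster reasoned that a stabilised ring would give way to a high-energy dipole. It thought that forming dinitrogen would repay only part of that cost, and it inferred the height of the barrier from that balance. The forecaster argued that the bond between two nitrogens would be the weaker link. It expected N9-N7 to yield first and C5-N8 to keep double-bond character for longer. It reasoned that an uphill step would have a late transition state with both bonds stretched and the dinitrogen fragment close to formed. It pictured a single passage through one saddle with no intermediate.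

Now to the calculation, starting from its conventions. Unless something else is named, an energy here is an electronic energy at B3LYP-D3(BJ)/def2-SVP in the gas phase and a barrier is counted from the minimum at the reactant end of the path. The charges are IAO charges and the bond orders are of Wiberg's kind, in the IAO basis.

How many stages does the path have? The blind forecast that the path would run in one stage holds: the path has a single stage.

Take C5-N8 and N9-N7 on the way up: once 52% of the stretch of the path in which the bonds change lies behind, the electronic energy at B3LYP-D3(BJ)/def2-SVP in the gas phase has come to 38.2 kcal/mol above the minimum at the reactant end of the path; C5-N8 measures 1.64 Å (bond order 0.73), N9-N7 measures 2.14 Å (0.40).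

Do these two bonds change together or one after the other? The blind forecast that N9-N7 would change before C5-N8 along the path holds: along the path C5-N8 lags behind N9-N7. By the calculation, N9-N7 reaches half of its change at 31% of the stretch of the path in which the bonds change, while C5-N8 reaches half of its change at 54% of that stretch.

Where does the transition state lie? The transition state lies at 59% of that stretch. Look at C5-N8 and N9-N7 there: once 59% of the stretch of the path in which the bonds change lies behind, the electronic energy at B3LYP-D3(BJ)/def2-SVP in the gas phase has come to 39.6 kcal/mol above the minimum at the reactant end of the path; C5-N8 measures 1.78 Å (bond order 0.54), N9-N7 measures 2.19 Å (0.31). The blind forecast that the transition state would be late holds: the two breaking bonds have made 68% of their change in bond order at the transition state, on average: by that measure (under 40% early, over 60% late) it is late; where it lies on the way, in per cent of the stretch, is another measure.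

How high is that saddle? The climb comes out as a barrier of 47.2 kcal/mol in electronic energy above the minimum at the reactant end of the path at ωB97M-V/def2-TZVP//B3LYP-D3(BJ)/def2-SVP in the gas phase. Beside it stands a barrier of 39.6 kcal/mol in electronic energy above the minimum at the reactant end of the path at B3LYP-D3(BJ)/def2-SVP in the gas phase. The blind forecast of 41.0 kcal/mol for the barrier in electronic energy above the minimum at the reactant end of the path at B3LYP-D3(BJ)/def2-SVP in the gas phase turned out 1.4 kcal/mol too high, which counts as a hit.

Then C5-N8 and N9-N7 once more: once 99% of the stretch of the path in which the bonds change lies behind, the electronic energy at B3LYP-D3(BJ)/def2-SVP in the gas phase has come to 26.9 kcal/mol above the minimum at the reactant end of the path; C5-N8 measures 2.44 Å (bond order 0.07), N9-N7 measures 2.50 Å (0.07).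

From the point at 99% of that stretch the energy has 8.0 kcal/mol yet to fall to the minimum at the product end of the path. The calculation gives a reaction energy that comes to 18.9 kcal/mol in electronic energy between the minima at the two ends of the path at B3LYP-D3(BJ)/def2-SVP in the gas phase.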